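`C[C@H:8](F)[CH2:4][O:6][CH:9]=[O:5]>>C[C:8](F)=[CH2:4].[O:6]=[CH:9][OH:5]`

`COC[C@@H:8](C)[CH2:4][O:6][CH:9]=[O:5]>>COC[C:8](C)=[CH2:4].[O:6]=[CH:9][OH:5]`

The two reactions shown share their class: either one, taken from left to right as drawn, is an ester pyrolysis (syn elimination of an acid from a carboxylic or carbonic ester).

Same in both the fluoro member and the methoxymethyl member: the left-hand side is one molecule, a formate ester, with C8 joined to C4, C4 joined to O6, and H8 on C8; C9 carries O6 and the carbonyl oxygen O5. The right-hand side is two molecules: an alkene, and formic acid, which both members share. H8-O5 forms, H8-C8 breaks and C4-O6 breaks. C8-C4 rises to a double bond, O6-C9 rises to a double bond, and C9-O5 drops to a single bond. The group that differs stands on C8, an atom whose bonds change: the fluoro member has a fluorine bonded directly to C8, and the methoxymethyl member has a methoxymethyl group bonded to C8 through its methylene carbon, with the ether oxygen one atom out. On the right-hand side, that group sits on the alkene carbon C8.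

Only the level changes; the reaction energies stay electronic and in the gas phase; reactants and products keep the structures optimised at B3LYP-D3(BJ)/def2-SVP, at whichever level their energy is computed; right-hand side less left-hand side, taken between the separate, relaxed molecules of the two sides: that is either member's reaction energy; a difference of 1.0 kcal/mol or less is too close to call; above that, the lower reaction energy is the more negative or less positive one.

At M06-2X/def2-TZVP the fluoro member shows a reaction energy of 15.2 kcal/mol, the methoxymethyl member one of 17.0 kcal/mol; the difference comes to 1.8 kcal/mol, and the lower value belongs to the fluoro member.

The reaction energies at ωB97M-V/def2-TZVP are 14.3 kcal/mol (the fluoro member) and 16.3 kcal/mol (the methoxymethyl member): a difference of 2.0 kcal/mol, and the fluoro member lies lower.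

The methoxymethyl member's reaction energy less the fluoro member's equals the energy of an exchange on paper, in which the methoxymethyl member's reaction runs forwards and the fluoro member's backwards.

Putting ωB97M-V/def2-TZVP in place of M06-2X/def2-TZVP shifts the fluoro member's reaction energy by -0.9 kcal/mol and the methoxymethyl member's by -0.7 kcal/mol; with its sign, the difference is +1.8 kcal/mol before and +2.0 kcal/mol after the change, 0.2 kcal/mol apart.

The count for this class covers 153 pairs built from 163 reactions: this change of level shifts a reaction energy by 0.3 kcal/mol and the difference within a pair by 0.2 kcal/mol, median sizes; in eight pairs out of ten the difference changes by at most 0.6 kcal/mol; for the 79 pairs that can be ranked at M06-2X/def2-TZVP, the ranking at ωB97M-V/def2-TZVP is the same in 71, reversed in none and too close to call in 8; this pair is part of that count.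

In the case of one more pair from this class, the difference at M06-2X/def2-TZVP serves as the estimate at ωB97M-V/def2-TZVP, to within 0.6 kcal/mol eight times out of ten; in 71 of the 79 ranked pairs the lower member stays the same; for a single reaction energy the median shift is 0.3 kcal/mol, above the difference's 0.2 kcal/mol yet under two times that; whether either level is right in itself, these counts do not say.

Held against that rule, this pair's difference changes by 0.2 kcal/mol, within the rule's 0.6 kcal/mol; the fluoro member stays the lower member, at M06-2X/def2-TZVP and at ωB97M-V/def2-TZVP.

How often such an estimate holds was counted on some computed cases of the class; for further cases it may hold less often.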